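On the reaction as drawn, `CS/[CH:3]=[CH:4]/[CH:6]=[CH2:5].FC[CH:8]=[O:9]>>CS[C@@H:3]1[CH:4]=[CH:6][CH2:5][O:9][C@@H:8]1CF`, a methylthio group sits on C3, at one end of the four-carbon chain C3, C4, C6, C5, and the other end, C5, is a methylene end. A fluoromethyl group sits on C8, the carbonyl carbon of the partner, whose oxygen is O9. The step drawn here, read from left to right, is a hetero-Diels-Alder reaction of a diene with a heterodienophile.

Which bonds change as drawn? Two bonds form: C3-C8 forms between the carbon that bears the methylthio group and the carbon that bears the fluoromethyl group, and C5-O9 forms between the methylene end and the oxygen. C3-C4, C6-C5 and C8-O9 each drop to a single bond, and C4-C6 rises to a double bond. The product `CS[C@@H]1C=CCO[C@@H]1CF` is a six-membered ring holding one oxygen, with the two groups on neighbouring ring atoms.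

Where was the geometry found? The saddle point and the minima on both sides were optimised at B3LYP-D3(BJ)/def2-SVP in gas phase; B3LYP/6-31G(d) and ωB97X-D/def2-SVP are single points on those geometries. The saddle point is endo, and its reacting atoms form a ring of six atoms. How high is the barrier at the geometry's own level, and what does each single point give for this same saddle point?

Unless the sentence names something else, read every energy as electronic energy at B3LYP-D3(BJ)/def2-SVP in the gas phase and every barrier as measured from the separated molecules. For this step the calculation finds a barrier that comes to 17.3 kcal/mol above the separated molecules, in electronic energy at B3LYP-D3(BJ)/def2-SVP in the gas phase.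

What does the first single point give? Here the step carries a barrier that comes to 26.0 kcal/mol above the separated molecules, in electronic energy at B3LYP/6-31G(d)//B3LYP-D3(BJ)/def2-SVP in the gas phase. And the second single point? From it comes a barrier that comes to 21.4 kcal/mol above the separated molecules, in electronic energy at ωB97X-D/def2-SVP//B3LYP-D3(BJ)/def2-SVP in the gas phase.

What of the two ends of the step? For these the calculation has a reaction energy of -28.7 kcal/mol between the separate, relaxed molecules of the two sides, in electronic energy at B3LYP-D3(BJ)/def2-SVP in the gas phase. The first single point yields a reaction energy of -20.6 kcal/mol between the separate, relaxed molecules of the two sides, in electronic energy at B3LYP/6-31G(d)//B3LYP-D3(BJ)/def2-SVP in the gas phase. The second yields a reaction energy of -33.4 kcal/mol between the separate, relaxed molecules of the two sides, in electronic energy at ωB97X-D/def2-SVP//B3LYP-D3(BJ)/def2-SVP in the gas phase.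

How large is the difference in the barrier between the geometry's own level and each single point? For the first single point, going from B3LYP-D3(BJ)/def2-SVP to B3LYP/6-31G(d)//B3LYP-D3(BJ)/def2-SVP, in electronic energy in the gas phase, raises the barrier, counted from the separated molecules, by 8.7 kcal/mol. For the second, going from B3LYP-D3(BJ)/def2-SVP to ωB97X-D/def2-SVP//B3LYP-D3(BJ)/def2-SVP, in electronic energy in the gas phase, raises the barrier, counted from the separated molecules, by 4.1 kcal/mol.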